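I start with what is drawn: `C[N:9]([CH2:8][CH:2]=[CH2:5])[C:1](OC(F)(F)F)=[CH2:4]`. N9 carries a methyl group, the allyl chain C8, C2, C5, and the vinyl carbon C1. C1 also bears a trifluoromethoxy group and is doubly bonded to the methylene C4. The product is `C/[N:9]=[C:1](/OC(F)(F)F)[CH2:4][CH2:5][CH:2]=[CH2:8]`. I go through the bonds. C4-C5 forms. N9-C8 breaks. C1-N9 rises to a double bond, and so does C8-C2. C4-C1 drops to a single bond, and so does C2-C5. The six reacting atoms close a ring at the transition state, and its shape is a chair.

What would one expect from the structures alone? The forecaster reasoned that nitrogen pushes density toward C4, so that the bond-forming end should be well prepared. It thought the trifluoromethoxy group would temper that push without overriding it. The forecaster argued that the carbon-nitrogen single bond to be broken should be stronger than the carbon-oxygen bond of the oxygen analogue, so the barrier was expected to sit somewhat above that analogue's. For the reaction energy, the forecaster reasoned that trading a carbon-carbon double bond for a carbon-nitrogen double bond should release energy. It expected the lost conjugation of nitrogen with the alkene to moderate that release.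

Now I need numbers, and a convention comes with them: energies are given in electronic energy at ωB97M-V/def2-TZVP//B3LYP-D3(BJ)/def2-SVP in the gas phase, unless something else is named, and a barrier is counted from the reactant at its lowest located minimum. For the climb to the chair saddle point I commit to a 34.5 kcal/mol barrier in electronic energy above the reactant at its lowest located minimum at ωB97M-V/def2-TZVP//B3LYP-D3(BJ)/def2-SVP in the gas phase. On the height of that climb, the blind forecast of 27.0 kcal/mol for the barrier in electronic energy above the reactant at its lowest located minimum at ωB97M-V/def2-TZVP//B3LYP-D3(BJ)/def2-SVP in the gas phase was 7.5 kcal/mol too low. The two sides of the step are separated by a reaction energy of -13.2 kcal/mol in electronic energy between the separate, relaxed molecules of the two sides at ωB97M-V/def2-TZVP//B3LYP-D3(BJ)/def2-SVP in the gas phase. The blind forecast of -16.0 kcal/mol for the reaction energy in electronic energy between the separate, relaxed molecules of the two sides at ωB97M-V/def2-TZVP//B3LYP-D3(BJ)/def2-SVP in the gas phase was 2.8 kcal/mol too low.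

Next question: from where do I count? With the other starting point, the same saddle point gives a 33.5 kcal/mol barrier in electronic energy above the minimum at the reactant end of the path at ωB97M-V/def2-TZVP//B3LYP-D3(BJ)/def2-SVP in the gas phase.

Then the level of theory. I set all four side by side: keeping the structures of the saddle point and of the minima on both sides as B3LYP-D3(BJ)/def2-SVP gave them, the barrier in electronic energy above the reactant at its lowest located minimum in the gas phase is 31.4 kcal/mol at B3LYP-D3(BJ)/def2-SVP, 28.9 kcal/mol at B3LYP-D3(BJ)/6-31G(d), 34.0 kcal/mol at M06-2X/def2-TZVP and 34.5 kcal/mol at ωB97M-V/def2-TZVP. Against the geometry's own level, in electronic energy in the gas phase, the change from B3LYP-D3(BJ)/def2-SVP to B3LYP-D3(BJ)/6-31G(d)//B3LYP-D3(BJ)/def2-SVP lowers the barrier, counted from the reactant at its lowest located minimum, by 2.5 kcal/mol. For the other functional, in electronic energy in the gas phase, the change from B3LYP-D3(BJ)/def2-SVP to M06-2X/def2-TZVP//B3LYP-D3(BJ)/def2-SVP raises the barrier, counted from the reactant at its lowest located minimum, by 2.6 kcal/mol.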